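Question: which bonds change in `CC(=O)O/[CH:6]=[CH:2]/COC/[CH:9]=[CH:7]/[CH:3]=[CH2:5]>>CC(=O)O[C@H:6]1[CH2:5][CH:3]=[CH:7][C@@H:9]2COC[C@@H:2]21`, and what stands at the atoms that carry them?

The step drawn here, read from left to right, is an intramolecular Diels-Alder reaction.

Two bonds have to be made, C5-C6 and C9-C2. C5-C3, C7-C9 and C6-C2 each drop to a single bond, and C3-C7 rises to a double bond.

The reactant is one open chain that holds both the diene and the dienophile. The diene is the run of four carbons C9, C7, C3 and C5, with the double bonds C7-C9 and C5-C3 joined through the single bond C3-C7. C5 is a terminal methylene carbon, C3 and C7 each bear one hydrogen, and C9 bears one hydrogen and one end of the tether. The dienophile is the double bond C6-C2. C6 bears one hydrogen and an acetoxy group, attached through its ester oxygen, and C2 bears one hydrogen and the other end of the tether. The tether runs from C2 to C9 as a methylene, an ether oxygen and a second methylene.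

The product has two new rings that share the new bond C9-C2. One is a six-membered carbocycle with C3-C7 as its one double bond. The other is a five-membered ring that holds the ether oxygen. The acetoxy group stays on C6, which is now bonded to the ring methylene C5, and C9 and C2 are ring-fusion carbons with one hydrogen each.

Geometries from B3LYP-D3(BJ)/def2-SVP; on them electronic energies in the gas phase, barriers from the reactant at its lowest located minimum.

-6.8 kcal/mol: by so much this step's barrier moves from B3LYP/def2-SVP, 30.6 kcal/mol, to B3LYP-D3(BJ)/def2-SVP, 23.8 kcal/mol.

The class's own record, 329 steps computed alike: a median move of -7.3 kcal/mol, eight of ten from -9.0 kcal/mol to -4.6 kcal/mol: this step lies inside that span.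

In eight of ten or more of these steps the class's median, added to the barrier at B3LYP/def2-SVP, gave the barrier at B3LYP-D3(BJ)/def2-SVP to within 2.7 kcal/mol: on a next step of the class computed alike allow for that much.

Held against this step: the sum, 23.3 kcal/mol, lies 0.5 kcal/mol from the barrier at B3LYP-D3(BJ)/def2-SVP, 23.8 kcal/mol: inside the allowance.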